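The forecaster could see two structures, the labels on their atoms and the list of bonds that change; it could see no energy, no distance and no bond order. Partner A is `[NH:6]=[C:9]=[CH:5][CH2:11][NH2:10]`, which bears C5, N6, H11, C9, N10 and C11, and partner B is `[H]/[N:7]=[N:1]/N`, which bears N1 and N7. What can be read from the drawings? C11 carries H11 and the amino nitrogen N10, C5 joins C11 to C9, and C9 stands between C5 and N6 with a double bond to each. In partner B, N1 carries the amino group and is doubly bonded to N7, which bears a hydrogen. Two bonds form, N7-H11 and N1-C9, and C11-H11 breaks. C5-C11 rises to a double bond, while C9-C5 and N1-N7 each drop to a single bond. Six of the eight named atoms form a ring at the transition state.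

From these structures the forecaster pictured a concerted transfer through a cyclic transition state. It reasoned that C9 would accept N1 readily and that the polarisation of the two partners would match. The forecaster expected the step to be clearly exothermic because the product should gain extended conjugation and the cumulene should give way to ordinary double bonds. A release of that kind should bring the barrier under that of an ordinary hydrocarbon ene reaction. The forecaster expected N1-C9 to stay long at the saddle point. It reasoned that the new bond to a cumulene carbon would lag the moving hydrogen. The N7-H11 distance was thought to be intermediate. The forecaster judged the transition state central because bond making and breaking should be about equally advanced.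

How high is the barrier? Unless something else is named, an energy here is an electronic energy at ωB97M-V/def2-TZVP on geometries from B3LYP-D3(BJ)/def2-SVP in the gas phase, and a barrier is counted from the separated molecules. The calculation offers a 28.0 kcal/mol barrier in electronic energy above the separated molecules at B3LYP-D3(BJ)/def2-SVP in the gas phase. The reference figure is a 39.6 kcal/mol barrier in electronic energy above the separated molecules at ωB97M-V/def2-TZVP//B3LYP-D3(BJ)/def2-SVP in the gas phase, and the blind forecast of 18.0 kcal/mol for the barrier in electronic energy above the separated molecules at ωB97M-V/def2-TZVP//B3LYP-D3(BJ)/def2-SVP in the gas phase lies 21.6 kcal/mol under the calculated value.

Where does that energy go? The saddle point demands 40.4 kcal/mol of electronic energy to distort partner A into its transition-state shape at B3LYP-D3(BJ)/def2-SVP in the gas phase. Beside that stands 6.1 kcal/mol of electronic energy to distort partner B into its transition-state shape at B3LYP-D3(BJ)/def2-SVP in the gas phase. The pair then has an electronic interaction energy of -18.6 kcal/mol between the two distorted partners at the transition state at B3LYP-D3(BJ)/def2-SVP in the gas phase. Which pair of frontier orbitals lies closer? The gap from the HOMO of partner B to the LUMO of partner A at B3LYP-D3(BJ)/def2-SVP, 6.5 eV, is larger than the gap from the HOMO of partner A to the LUMO of partner B at B3LYP-D3(BJ)/def2-SVP, 5.6 eV.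

What moves as the system crosses the saddle? The optimised structure has a single imaginary frequency of 1069i cm-1. Of the stretching of the three forming and breaking bonds in the imaginary mode, C11-H11 makes up 55%, while of the stretching of the three forming and breaking bonds in the imaginary mode, N1-C9 makes up 1%.

What has happened to the bond that breaks? The hydrogen starts from a C11-H11 distance of 1.11 Å at the reactant end of the path and stands at a C11-H11 distance of 1.48 Å at the transition state. And where is it headed? The path closes on an N7-H11 distance of 1.03 Å at the product end of the path. At the saddle point the calculation finds an N7-H11 distance of 1.24 Å at the transition state, and the forecast of 1.40 Å for N7-H11 is 0.16 Å longer than the calculated value. The new carbon-nitrogen bond settles at an N1-C9 distance of 1.41 Å at the product end of the path. Its value at the saddle is an N1-C9 distance of 2.21 Å at the transition state, and the forecast of 2.05 Å for N1-C9 is 0.16 Å shorter than the calculated value.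

Lengths say how close the atoms stand; what has to be known next is how much bonding they share. Bond orders are Wiberg bond orders in the IAO basis and charges are IAO charges, at B3LYP-D3(BJ)/def2-SVP. The saddle point carries an N7-H11 bond order of 0.54 at the transition state, an N1-C9 bond order of 0.28 and a C11-H11 bond order of 0.35. The skeleton bonds come in with a C5-C11 bond order of 1.27, a C9-C5 bond order of 1.45 and an N1-N7 bond order of 1.37. How much charge has crossed between the molecules? Partner A has given up 0.18 e of charge at the transition state, and partner B has taken up 0.18 e of charge at the transition state.

How far has each bond come on its way from reactants to product? N7-H11 has made 59% of its change in bond order at the transition state. C11-H11 has made 62% of its change in bond order. N1-C9 has made 25% of its change in bond order. Over the whole set, the three forming and breaking bonds have made 49% of their change in bond order on average. Next comes a synchronicity of 0.76 at the transition state. The blind forecast that the transition state would be central holds: the saddle point is central.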